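The forecaster thought of silicon before anything else on seeing these two structures. The step as drawn is `COC[C:4](=[O:5])[N:2](C)[SiH:9](C)C>>COC/[C:4]([O:5][SiH:9](C)C)=[N:2]\C`.

On the left, a silicon atom bearing one hydrogen and two methyl groups is bonded to N2, which also carries a methyl group. C4 carries the carbonyl oxygen O5 and a methoxymethyl group. On the right, the same silicon is bonded to O5. Si9-O5 forms and Si9-N2 breaks, while N2-C4 rises to a double bond and C4-O5 drops to a single bond. 

As drawn, from left to right, this step is a 1,3-shift of a silyl group from nitrogen to oxygen.

What should the transition state look like? The forecaster pictured a cyclic arrangement of silicon, N2, C4 and O5, with silicon widening its coordination. It reasoned that silicon would tolerate such a widened shell. The forecaster reasoned that delocalisation in the amide would leave oxygen with negative character, so that oxygen could attack silicon at small cost. The forecaster judged the closing of the ring to be the main expense.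

How high should the climb be? The forecaster argued that the shift should be feasible with heat and should stay short of spontaneous at room temperature. It inferred its barrier from that judgement.

Where should the saddle point stand along the path? The forecaster assumed that the silyl group would sit more comfortably on nitrogen than on oxygen, so that the step would run uphill. An uphill step of this kind should bring the transition state to a central position.

And the two bonds to silicon? The forecaster expected both to be stretched past a normal single bond, and it expected the pair to be nearly symmetric about silicon.

Now the calculation, and the climb comes first. Energies are given in electronic energy at M06-2X/def2-TZVP//B3LYP-D3(BJ)/def2-SVP in the gas phase, unless something else is named, and a barrier is counted from the reactant at its lowest located minimum. In the calculation, with the saddle point and the minima on both sides kept as optimised at B3LYP-D3(BJ)/def2-SVP, the barrier in electronic energy above the reactant at its lowest located minimum in the gas phase comes to 17.2 kcal/mol at B3LYP-D3(BJ)/def2-SVP, 17.0 kcal/mol at B3LYP-D3(BJ)/def2-TZVP, 15.9 kcal/mol at PBE0-D3(BJ)/def2-SVP, 16.6 kcal/mol at ωB97X-D/def2-TZVP and 17.5 kcal/mol at M06-2X/def2-TZVP. The blind forecast of 24.0 kcal/mol for the barrier in electronic energy above the reactant at its lowest located minimum at M06-2X/def2-TZVP//B3LYP-D3(BJ)/def2-SVP in the gas phase was 6.5 kcal/mol too high.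

Does the surrounding medium move the climb? Going from the gas phase to the SMD (solvation model based on density) continuum model of toluene at B3LYP-D3(BJ)/def2-SVP, in electronic energy, moves the barrier, counted from the reactant at its lowest located minimum, by 0.1 kcal/mol, which counts as about the same. For the other solvent, going from the gas phase to the SMD (solvation model based on density) continuum model of acetonitrile at B3LYP-D3(BJ)/def2-SVP, in electronic energy, moves the barrier, counted from the reactant at its lowest located minimum, by 0.2 kcal/mol, which counts as about the same.

What separates the two sides of the step? Set against each other, they give a reaction energy in electronic energy between the separate, relaxed molecules of the two sides at M06-2X/def2-TZVP//B3LYP-D3(BJ)/def2-SVP in the gas phase that comes to 3.9 kcal/mol.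

What kind of point stands at the top of the climb? The structure there has a single imaginary frequency of 188i cm-1. The path runs in two stages through a single transition state, with no minimum between them.

Which motion carries the molecule over the top? Of the stretching of the two forming and breaking bonds in the imaginary mode, Si9-O5 makes up 63%, and of the stretching of the two forming and breaking bonds in the imaginary mode, Si9-N2 makes up 37%.

Now the contact between silicon and oxygen. The optimised structure has Si9-O5 at 1.99 Å at the transition state. The forecast of 2.00 Å for Si9-O5 was 0.01 Å too long, which counts as a hit. Then comes Si9-O5 at 1.72 Å at the product end of the path.

The bond to nitrogen is the other partner at silicon. It starts from Si9-N2 at 1.81 Å at the reactant end of the path and reaches Si9-N2 at 2.02 Å at the transition state. The forecast of 2.05 Å for Si9-N2 was 0.03 Å too long, which counts as a hit.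

How far have the bonds come at the top? Charges are IAO charges and bond orders are Wiberg bond orders in the IAO basis, at B3LYP-D3(BJ)/def2-SVP. The two contacts to silicon carry a bond order of 0.41 for Si9-O5 at the transition state and a bond order of 0.46 for Si9-N2. The carbon core of the ring has a bond order of 1.53 for N2-C4 and a bond order of 1.32 for C4-O5.

The atoms at the two ends of the breaking bond can be read as well. Silicon shows a charge of 1.05 e on Si9 at the reactant end of the path and then a charge of 1.07 e on Si9 at the transition state. Nitrogen shows a charge of -0.43 e on N2 at the reactant end of the path and then a charge of -0.36 e on N2 at the transition state.

The last question is where the saddle point stands along the path. Si9-O5 has made 55% of its change in bond order, and Si9-N2 has made 42% of its change in bond order. On average the two forming and breaking bonds stand at 48% of their change in bond order, with a synchronicity of 0.87 at the transition state. The blind forecast that the transition state would be central holds: this is a central transition state.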